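The question is this: when `C=CC(=[N+]=[N-])C(=O)OC` adds to `C#CCc1ncco1`, which two orientations of ring closure are open, what do their transition states look like, and how high is each barrier?

With labels, the diazo compound is `C=C[C:9](C(=O)OC)=[N+:4]=[N-:3]`. C9 is the diazo carbon and carries a vinyl group and the methyl ester group; N4 is the central nitrogen and N3 the terminal one. With labels, the alkyne is `c1coc(C[C:8]#[CH:5])n1`. C5 is the terminal carbon and bears a hydrogen; C8 is the internal carbon and bears a methylene group that links it to the oxazole ring.

C9 and N3 are the two ends of the diazo unit, and C5 and C8 are the two ends of the triple bond. These ends can pair in two ways. The substituted carbon at carbon path is `C=C[C:9](C(=O)OC)=[N+:4]=[N-:3].c1coc(C[C:8]#[CH:5])n1>>C=C[C@@:9]1(C(=O)OC)[N:4]=[N:3][CH:5]=[C:8]1Cc1ncco1`, and there C9-C8 and N3-C5 form. The substituted carbon at nitrogen path is `C=C[C:9](C(=O)OC)=[N+:4]=[N-:3].c1coc(C[C:8]#[CH:5])n1>>C=C[C@:9]1(C(=O)OC)[N:4]=[N:3][C:8](Cc2ncco2)=[CH:5]1`, and there C9-C5 and N3-C8 form. Each product holds a ring of five atoms, and C9 keeps its vinyl and ester groups. In `C=C[C@@:9]1(C(=O)OC)[N:4]=[N:3][CH:5]=[C:8]1Cc1ncco1` the methylene-bearing C8 is bonded to C9; in `C=C[C@@:9]1(C(=O)OC)[CH:5]=[C:8](Cc2ncco2)[N:3]=[N:4]1` it is bonded to N3. On both paths C9-N4 drops to a single bond, and the triple bond between C5 and C8 becomes a double bond.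

What stays open? How far has each new bond come at its transition state, and does either orientation show the lower barrier?

In the calculation, each transition state has the ester carbonyl group s-trans to the reacting C9-N4 double bond, and its reacting atoms form a ring of five atoms. By bond order is meant the Wiberg bond order in the IAO basis, at B3LYP-D3(BJ)/def2-SVP.

Take the substituted carbon at carbon path. The new bonds stand at 2.31 Å for C9-C8 and 2.11 Å for N3-C5 at the transition state of the substituted carbon at carbon path. C9-C8 has covered 28% of the way to its product bond order, and N3-C5 has covered 32% of the way to its product bond order.

Now the rival orientation. Its new bonds stand at 2.23 Å for C9-C5 and 2.19 Å for N3-C8 at the transition state of the substituted carbon at nitrogen path. C9-C5 has covered 30% of the way to its product bond order, and N3-C8 has covered 28% of the way to its product bond order.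

How high does each path reach? What follows is electronic energy at ωB97M-V/def2-TZVP on geometries from B3LYP-D3(BJ)/def2-SVP in the gas phase, with each barrier counted from the separated molecules, wherever nothing else is named. For the two orientations, the barrier in electronic energy above the separated molecules at ωB97M-V/def2-TZVP//B3LYP-D3(BJ)/def2-SVP in the gas phase on the substituted carbon at nitrogen path, 19.2 kcal/mol, and that on the substituted carbon at carbon path, 18.8 kcal/mol, are about the same. Put as a single gap, the barrier in electronic energy above the separated molecules at ωB97M-V/def2-TZVP//B3LYP-D3(BJ)/def2-SVP in the gas phase of the substituted carbon at carbon path and that of the substituted carbon at nitrogen path lie 0.4 kcal/mol apart, which counts as about the same.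

Can a verdict be given? The substituted carbon at carbon path and the substituted carbon at nitrogen path lie too close to name a winner.

And the products? The reaction energy in electronic energy between the separate, relaxed molecules of the two sides at ωB97M-V/def2-TZVP//B3LYP-D3(BJ)/def2-SVP in the gas phase on the substituted carbon at nitrogen path, -45.2 kcal/mol, and that on the substituted carbon at carbon path, -44.5 kcal/mol, are about the same.

Where do the saddle points lie along their paths? The transition state is early in both paths. How do the two new bonds compare within the substituted carbon at carbon path? At the transition state of the substituted carbon at carbon path, N3-C5 and C9-C8 are about equally far along.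

The geometry optimisation has energies of its own, and there the barrier in electronic energy above the separated molecules at B3LYP-D3(BJ)/def2-SVP in the gas phase on the substituted carbon at carbon path, 13.1 kcal/mol, is lower than that on the substituted carbon at nitrogen path, 15.3 kcal/mol.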